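The alkene `CC[C:6](C)=[CH2:1]` carries a methyl group and an ethyl group on C6, and its other end, C1, is a bare methylene. In `C[C:6](c1ncco1)=[CH2:1]` the oxazol-2-yl group stands on C6 in place of the ethyl group, and the methyl group stays. The dipole `CC(C)/[CH:8]=[S+:7]/[O-:4]` is the same in both reactions: C8 bears an isopropyl group and a hydrogen, S7 carries the positive formal charge, and O4 carries the negative one. The reaction as drawn for the ethyl member is `CC(C)/[CH:8]=[S+:7]/[O-:4].CC[C:6](C)=[CH2:1]>>CC[C@@:6]1(C)[C@H:8](C(C)C)[S:7][O:4][CH2:1]1`. C8-C6 forms and O4-C1 forms, closing a ring of five atoms. The varied group therefore sits directly on an atom that gains a bond.

From the structures one would expect the ethyl group to give C6 no way to spread the partial charge or radical character building there. The forecaster reasoned that the oxazol-2-yl ring would pull electron density from the alkene and make C6 a better partner for C8, mistaking C6 for the electrophilic end, which with such an acceptor is the far carbon, C1. On that mistaken view, it also expected conjugation with the ring to hold an electron deficiency developing at C6 in the transition state, though an acceptor ring is better suited to holding negative charge there. The same conjugation should stabilize the starting alkene too, and the forecaster judged that the larger ring would add a cost at C6. The forecaster concluded that the gain should outweigh these costs and that the oxazol-2-yl member should have the lower barrier, and it guessed a size for the gap.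

The level is ωB97M-V/def2-TZVP//B3LYP-D3(BJ)/def2-SVP in the gas phase and the energies are given in electronic energy, unless something else is named; a barrier is counted from the separated molecules. Each member's transition state is the endo one; the exo paths are not compared here. Endo and exo go by the alkene's methyl group here, and not by the group that is varied. The direction of the effect comes first: the blind forecast that the oxazol-2-yl member would have the lower barrier holds: the barrier in electronic energy above the separated molecules at ωB97M-V/def2-TZVP//B3LYP-D3(BJ)/def2-SVP in the gas phase for the ethyl member, 24.0 kcal/mol, is higher than that for the oxazol-2-yl member, 19.6 kcal/mol. Written as one difference, the barrier in electronic energy above the separated molecules at ωB97M-V/def2-TZVP//B3LYP-D3(BJ)/def2-SVP in the gas phase of the oxazol-2-yl member lies 4.4 kcal/mol below that of the ethyl member. The blind forecast of 2.5 kcal/mol for the gap by which the oxazol-2-yl member would lie below the other, both barriers taken in electronic energy above the separated molecules at ωB97M-V/def2-TZVP//B3LYP-D3(BJ)/def2-SVP in the gas phase, came out 1.9 kcal/mol too small, which counts as a hit.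

The two transition states can now be taken bond by bond. Bond orders are Wiberg bond orders in the IAO basis, at B3LYP-D3(BJ)/def2-SVP. The transition state is early in both members. The inspection starts at the carbon carrying the change, where C8-C6 at the transition state of the ethyl member, 2.26 Å, is shorter than that bond at the transition state of the oxazol-2-yl member, 2.37 Å. At the methylene end C1 meets O4, and here O4-C1 at the transition state of the ethyl member, 2.09 Å, is longer than that bond at the transition state of the oxazol-2-yl member, 1.94 Å. Progress in bond order is the next thing to compare: the mean share of their change in bond order that the two forming bonds have made at the transition state of the ethyl member, 38%, and that at the transition state of the oxazol-2-yl member, 39%, are about the same. On the evenness of the two bonds, the synchronicity at the transition state of the ethyl member, 0.99, is larger than that at the transition state of the oxazol-2-yl member, 0.82. C8-C6 and O4-C1 are about equally far along at the transition state of the ethyl member.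

The step ends in the ring compounds `CC[C@]1(C)COS[C@H]1C(C)C` and `CC(C)[C@H]1SOC[C@]1(C)c1ncco1`, and the reaction energy in electronic energy between the separate, relaxed molecules of the two sides at ωB97M-V/def2-TZVP//B3LYP-D3(BJ)/def2-SVP in the gas phase for the ethyl member, -31.5 kcal/mol, and that for the oxazol-2-yl member, -31.6 kcal/mol, are about the same. A second set of energies stands beside these: the barrier in electronic energy above the separated molecules at B3LYP-D3(BJ)/def2-SVP in the gas phase for the oxazol-2-yl member, 7.4 kcal/mol, is lower than that for the ethyl member, 12.4 kcal/mol.

Which of the two forming distances goes along with the barrier in this pair?

In this pair the lower barrier in electronic energy above the separated molecules at ωB97M-V/def2-TZVP//B3LYP-D3(BJ)/def2-SVP in the gas phase goes with the shorter O4-C1 distance at the transition state.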